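`C/[C:3](C1OCCO1)=[S+:7]\[O-:2].C[CH:8]=[CH2:6]>>C[C@@:3]1(C2OCCO2)[S:7][O:2][CH2:6][C@H:8]1C`

`C/[C:3](C1OCCO1)=[S+:7]\[O-:2].FC(F)(F)[CH:8]=[CH2:6]>>C[C@:3]1(C2OCCO2)[S:7][O:2][CH2:6][C@@H:8]1C(F)(F)F`

The pair shown is made of two reactions of a single class: from left to right as drawn, a 1,3-dipolar cycloaddition of a sulfine (a thiocarbonyl oxide) to an alkene each time.

The left-hand sides of the methyl member and of the trifluoromethyl member contain the same sulfine. Its carbon C3 carries a methyl group and a dioxolane ring, attached through the ring carbon between the two ring oxygen atoms. C3 is joined by a double bond to S7, which is formally positive and bonded to the formally negative O2. Beside the sulfine stands an alkene, in which the terminal methylene carbon C6 is doubly bonded to C8, and C8 carries one hydrogen and one other group. The right-hand side of each member is a single uncharged molecule with a ring of five atoms, in the sequence C3, S7, O2, C6, C8. Two bonds are new there: C3-C8 forms between the sulfine carbon and the substituted alkene carbon, and O2-C6 forms between the sulfine oxygen and the methylene carbon. C3-S7 drops to a single bond, and C8-C6 drops to a single bond. The formal charges on S7 and O2 are gone. The one group that is changed is the other group on C8: a methyl group in the methyl member, a trifluoromethyl group in the trifluoromethyl member. On the left-hand side it sits on the alkene carbon C8, and on the right-hand side on the ring carbon C8, bonded to C3 and C6. In each member and on each side, the group therefore stands directly on an atom whose bonds change.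

Lower means further towards the negative; at 1.0 kcal/mol or less apart, two reaction energies are too close to call; the reaction energies compared are electronic ones, from the single level B3LYP-D3(BJ)/def2-SVP; the four numbers rest on the structures optimised in the gas phase; a reaction energy is, for both members, the difference between the separate, relaxed molecules of the two sides, left-hand side subtracted from right-hand side.

In the gas phase, -42.4 kcal/mol is computed as the reaction energy of the methyl member, -45.4 kcal/mol as that of the trifluoromethyl member; the two differ by 3.0 kcal/mol, with the trifluoromethyl member the lower.

The reaction energies in a conductor-like polarizable continuum model of toluene are -40.9 kcal/mol (the methyl member) and -43.1 kcal/mol (the trifluoromethyl member); the trifluoromethyl member's reaction energy is the lower of the two, by 2.2 kcal/mol.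

The difference, the trifluoromethyl member's reaction energy less the methyl member's, is itself a reaction energy: that of a formal exchange, the trifluoromethyl member's reaction run forwards and the methyl member's run backwards.

The shifts from the gas phase to the conductor-like model of toluene are +1.5 kcal/mol (the methyl member) and +2.3 kcal/mol (the trifluoromethyl member); the difference reads -3.0 kcal/mol in the gas phase and -2.2 kcal/mol in the conductor-like model of toluene and so changes by 0.8 kcal/mol.

In this class, where 480 pairs of 376 reactions are counted, this change of medium shifts a reaction energy by 1.8 kcal/mol and the difference within a pair by 0.3 kcal/mol, median sizes; in eight pairs out of ten the difference changes by at most 0.5 kcal/mol; 374 pairs can be ranked in the gas phase, and in the conductor-like model of toluene the ranking is unchanged in 364, reversed in none and lost, as too close, in 10; this pair was itself counted.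

For one more pair from the class, take the difference in the conductor-like model of toluene to be its value in the gas phase: within 0.5 kcal/mol of that value eight times out of ten; the lower member stays the lower in 364 of 374 pairs that can be ranked; single reaction energies are shifted at least twice as much, 1.8 kcal/mol against 0.3 kcal/mol in the median; the accuracy of the continuum model is not what these counts test.

For this pair the rule is off by 0.8 kcal/mol, a miss outside the 0.5 kcal/mol that covers eight pairs in ten; and the trifluoromethyl member keeps the lower reaction energy from the gas phase to the conductor-like model of toluene.

How often such an estimate holds was counted on some computed cases of the class; for further cases it may hold less often.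

A basis as small as def2-SVP describes oxidised sulfur poorly. The gas-phase reaction energies are better taken from ωB97M-V/def2-TZVP, which on the same geometries gives -34.5 kcal/mol for the methyl member and -35.9 kcal/mol for the trifluoromethyl member. In toluene, by the same solvent shifts as above, they become -33.0 kcal/mol for the methyl member and -33.6 kcal/mol for the trifluoromethyl member, so there the two reaction energies are too close to rank.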